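Let us start at the board with what the forecaster has in hand: the two structures, the bonds that change, the level, the medium and the question asked. What it lacks is any number from the calculation. We draw what it sees: `CS[c:4]1o[cH:6][cH:9][cH:2]1.c1coc(C[CH:8]=[O:1])c1>>CS[C@@:4]12O[C@@H:6]([CH:9]=[CH:2]1)[C@@H:8](Cc1ccco1)[O:1]2`. The step drawn here, read from left to right, is a hetero-Diels-Alder reaction of a diene with a heterodienophile. Partner A is `CS[c:4]1[cH:2][cH:9][cH:6]o1`, which bears C2, C4, C6 and C9, and partner B is `[O:1]=[CH:8]Cc1ccco1`, which bears O1 and C8.

Let us read the drawing slowly. The five-membered ring of partner A holds one oxygen, and C4, bonded to that oxygen, carries the methylthio group. C6 is the unsubstituted carbon on the other side of the ring oxygen. Partner B has its aldehyde at C8 and O1, and a methylene group links C8 to a second five-membered ring. Two bonds form, C6-C8 and C4-O1. C8-O1 drops to a single bond. C6-C9 drops to a single bond, C2-C4 drops to a single bond, and C9-C2 rises to a double bond. In the drawn product, C4 is bonded to sulfur and to two oxygens.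

Now we follow the forecaster. The forecaster reasoned that the methylthio group on C4 would push electron density to the remote carbon C6. It reasoned that C6 should then attack the electrophilic carbonyl carbon C8, and that C4-O1 should trail behind. The forecaster expected a fairly short C6-C8 distance and a long C4-O1 distance. The forecaster judged the transition state to be central overall since C6-C8 would be advanced while C4-O1 would hardly have begun. It reasoned that a furan ring would be a reluctant diene and that an aldehyde with no acid present would be a weak partner. The forecaster expected the methylthio group to help, but it thought a real barrier would remain in the gas phase with no catalyst.

We turn to the calculation. At the saddle point the reacting atoms form a ring of six atoms, and the path is the endo one. The path runs in one stage. We take the carbon-carbon contact, where the optimised saddle point has a C6-C8 distance of 1.76 Å at the transition state. The forecast of 2.02 Å for C6-C8 was 0.26 Å too long. The finished bond stands at a C6-C8 distance of 1.57 Å at the product end of the path. We move to the carbon-oxygen contact, where the saddle point has a C4-O1 distance of 2.10 Å at the transition state. The forecast of 2.50 Å for C4-O1 was 0.40 Å too long. The finished bond there stands at a C4-O1 distance of 1.46 Å at the product end of the path.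

Lengths are one ruler, and we want a second one on the board. Charges are IAO charges and bond orders are Wiberg bond orders in the IAO basis, at B3LYP-D3(BJ)/def2-SVP. With that ruler the saddle point carries a bond order of 0.68 for C6-C8 at the transition state and a bond order of 0.31 for C4-O1. C6-C8 has covered 73% of the way to its product bond order, and C4-O1 has covered 35% of the way to its product bond order. On average the two forming bonds stand at 54% of their change in bond order. Beside that we write a synchronicity of 0.65 at the transition state. On the overall look of the saddle point, the blind forecast that the transition state would be central holds: this is a central transition state.

The remaining bonds deserve a line on the board too. Inside partner A we see a bond order of 1.66 for C9-C2 at the transition state, a bond order of 1.14 for C6-C9 and a bond order of 1.19 for C2-C4. The aldehyde of partner B shows a bond order of 1.29 for C8-O1. Next we look at what crosses between the two molecules. Partner A has given up 0.36 e of charge at the transition state, and partner B has taken up 0.36 e of charge at the transition state. Turning to the frontier orbitals, the gap from the HOMO of partner B to the LUMO of partner A at B3LYP-D3(BJ)/def2-SVP, 6.1 eV, is larger than the gap from the HOMO of partner A to the LUMO of partner B at B3LYP-D3(BJ)/def2-SVP, 5.1 eV.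

We have left the height of the climb until now. Unless the sentence names something else, read every energy as electronic energy at ωB97M-V/def2-TZVP on geometries from B3LYP-D3(BJ)/def2-SVP in the gas phase and every barrier as measured from the separated molecules. The step as a whole comes to a reaction energy of -1.7 kcal/mol between the separate, relaxed molecules of the two sides, in electronic energy at ωB97M-V/def2-TZVP//B3LYP-D3(BJ)/def2-SVP in the gas phase. What does the climb cost each partner? The 31.1 kcal/mol of electronic energy to distort partner A, the 25.2 kcal/mol of electronic energy to distort partner B and the electronic interaction energy of -40.8 kcal/mol between them add up to the barrier of 15.5 kcal/mol in electronic energy above the separated molecules at B3LYP-D3(BJ)/def2-SVP in the gas phase. We finish with the same structures under several functionals. Level after level on the same structures (the saddle point and the minima on both sides, from B3LYP-D3(BJ)/def2-SVP), the barrier in electronic energy above the separated molecules in the gas phase reads 15.5 kcal/mol at B3LYP-D3(BJ)/def2-SVP, 23.0 kcal/mol at B3LYP/6-31G(d), 19.8 kcal/mol at M06-2X/def2-TZVP, 17.5 kcal/mol at ωB97X-D/def2-SVP and 17.8 kcal/mol at ωB97M-V/def2-TZVP. The blind forecast of 26.0 kcal/mol for the barrier in electronic energy above the separated molecules at ωB97M-V/def2-TZVP//B3LYP-D3(BJ)/def2-SVP in the gas phase was 8.2 kcal/mol too high.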